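How high is the barrier when the bond between the ring systems of a molecule has to turn all the way over? The origin of both geometries and energies is the neural network potential OrbMol v2. Start with the drawings. In `[c:6]12[c:3]([cH:4]cc(c1cccc2)OC)-[c:8]1[c:2](cn[o:7]1)-[c:5]1c(Cl)cccc1`, case A, the bond C8-C3 joins an isoxazole ring to a naphthalene ring system. In `[c:10]12[c:13]([c:15](-[c:16]3ccccc3)[nH]c2ccc[cH:9]1)-[c:17]1[c:11](C#[N:12])c([nH]c(=S)[nH:14]1)=S`, case B, the bond C17-C13 joins a pyrimidine ring to the pyrrole ring of an indole. In each the step is a rotation around the bond linking two aromatic rings, by way of the flat form. Alike at the moving part: each axis has an aryl ring on one flank and a fused benzene ring on the other. Different at the moving part: case A has a ring oxygen and a carbon with its hydrogen on the remaining flanks, while case B has a ring nitrogen with its hydrogen and a cyano-bearing carbon. The molecules differ in more than the groups beside the axis. Case A carries a methoxy group on the far side of its naphthalene, and the pyrimidine of case B carries sulfur atoms doubly bonded to ring carbons.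

Take the first drawing now. Next to the axis of case A, O7 is bare, C2 bears an aryl ring, C4 bears a hydrogen and C6 belongs to a fused ring. Going through the plane brings C2 of case A past C4 and O7 past C6. Barriers count from the starting minimum, as gas-phase electronic energy. The turn takes a climb of 4.2 kcal/mol to the saddle point for case A. A single starting conformer stands behind each barrier. The twist of one ring against the other of case A moves from about 50° through 2° at the saddle point to about 55°. On the edge where C2 of case A faces C4, the closest contact at the transition state is C5···H4 at 2.33 Å. The group joined through C2-C5 of case A turns as well. That group is a phenyl ring with chlorine on the carbon beside the attachment point. End minus start of case A comes to 0.0 kcal/mol, and the two count as level. The potential imitates ωB97M-V with def2-TZVPD.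

On to the second drawing, with the same zero. Of the four atoms beside the axis of case B, C15 bears an aryl ring, C10 belongs to a fused ring, C11 bears a cyano group and N14 bears a hydrogen. At the saddle point C11 of case B faces C10 and N14 faces C15. The turn here meets an 11.8 kcal/mol barrier for case B. Before the turn the twist of one ring against the other of case B is about 50°, at the saddle point 0°, after the turn about 50°. Where C11 of case B passes C10, N12···H9 closes to 2.12 Å at the saddle. C15-C16 of case B turns as well on the way. That group is a phenyl ring with no substituent. End minus start of case B comes to 0.0 kcal/mol, and the two count as level. Each molecule has a single located transition state here, and more may exist. Now put the pair side by side, with both drawings in view. Case A passes over a barrier 7.6 kcal/mol lower than that of case B.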